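`Cc1ccc([N+:7]([BH-:3](C)C)=[CH2:6])cc1`

The bonds to be made and broken, H3-C6 and B3-H3, stand in the reaction as drawn: `Cc1ccc([N+:7]([BH-:3](C)C)=[CH2:6])cc1>>Cc1ccc([N:7]([B:3](C)C)[CH3:6])cc1`. The step drawn here, read from left to right, is a hydride shift from boron to carbon in the Lewis adduct of a borane and an imine. The step starts from the Lewis adduct of the borane and the imine, and the B-N bond stays; the saddle point and the path are computed here for that adduct alone, in the gas phase. The reactant on the left is one overall neutral molecule that bears two formal charges. N7 is the imine nitrogen and carries the positive formal charge. It has three neighbours: the methylene carbon C6, to which it is double-bonded, the ring carbon of a para-methylphenyl group, and B3. B3 carries the negative formal charge and has four neighbours: N7, H3 and the carbons of two methyl groups. C6 bears two hydrogens besides N7. The product on the right is an aminoborane, again one molecule, and none of its atoms carries a formal charge. H3-C6 is the new bond, and B3-H3 is lost: H3 passes from B3 to C6. C6 now bears three hydrogens, the former H3 among them, and is a methyl group on N7. C6-N7 drops to a single bond. N7 has three single bonds, to C6, to the ring carbon and to B3. B3 has three neighbours, N7 and the two methyl carbons. Both levels are run on one set of geometries, from B3LYP-D3(BJ)/def2-SVP; reaction energies are differences between the reactant and the product, each at its lowest located minimum; electronic energies in the gas phase are used throughout. At B3LYP-D3(BJ)/def2-SVP this step's reaction energy is -36.7 kcal/mol; at B3LYP-D3(BJ)/def2-TZVP it is -35.5 kcal/mol; the shift is +1.2 kcal/mol. In this class, with 90 steps counted, shifts run from +0.9 kcal/mol to +1.6 kcal/mol in eight cases of ten, with a median of +1.3 kcal/mol; this step is among those counted and lies inside that span. As to a further step of the class, add 1.3 kcal/mol to the value at B3LYP-D3(BJ)/def2-SVP, and the result estimates its reaction energy at B3LYP-D3(BJ)/def2-TZVP; the margin is 0.4 kcal/mol, that span's farthest reach from its median; that margin is on the change of level alone. Worked on this step, -36.7 kcal/mol plus 1.3 kcal/mol makes -35.4 kcal/mol, against -35.5 kcal/mol at B3LYP-D3(BJ)/def2-TZVP; 0.1 kcal/mol apart, inside the margin.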